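The step as drawn: `[H]/N=[CH:2]\[CH2:3][C:8]1(C)/C(=N/[H])C[NH:6]1>>[H]/N=[CH:2]\[NH:6]C/C(=N\[H])[C:8](C)=[CH2:3]`. A class here gathers steps in which the same bonds change; in this step a carbon-nitrogen bond forms, a carbon-carbon bond breaks, a carbon-nitrogen bond breaks and a carbon-carbon single bond becomes a double bond; its fellow members are steps that start from one molecule, from two public data sets, recomputed here. In the steps of one class the same bonds change and the same ones share an atom; the members have at most 10 non-hydrogen atoms.

As drawn, N6 carries one hydrogen and sits in a four-membered ring, an azetidine, whose other atoms are C8, an imine carbon and a methylene carbon. Next to N6, C8 bears no hydrogen: it carries a methyl group, the imine carbon of the ring, whose exocyclic nitrogen has one hydrogen, and the side chain through C3. C3 is a methylene group joining C8 to C2, and C2 is the carbon of a second imine, ending that side chain with one hydrogen of its own and a nitrogen bearing one hydrogen. N6, C8, C3 and C2 stand in a row, so N6 and C2 lie three bonds apart. In this step the new N6-C2 bond forms, C2-C3 breaks, N6-C8 breaks and C8-C3 rises to a double bond. At the saddle point N6, C2, C3 and C8 form a ring of four atoms. The product is an open chain with two new units. One is an amidine: C2 bears its hydrogen, its imine nitrogen and N6, which also holds one hydrogen and the methylene carbon. The other is a terminal alkene: C3 is a methylene end, double-bonded to C8, which bears the methyl group and the imine carbon.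

Measured from the minimum at the reactant end of the path, the two barriers share one level, B3LYP-D3(BJ)/def2-SVP in the gas phase, which also gave geometries and harmonic frequencies; in this class one molecule passes through the saddle point. No vibration is ever at rest; what all of them keep at absolute zero is the zero-point energy, and its change enters the barrier. This step has an electronic barrier of 63.5 kcal/mol; with zero-point energy it stands at 61.3 kcal/mol: a correction of -2.2 kcal/mol. 387 steps of the class are counted: their median correction is -2.6 kcal/mol, and four of five run from -3.4 kcal/mol to -1.6 kcal/mol; this step's correction lies inside that range. The rule to carry over: electronic barrier less 2.6 kcal/mol gives the barrier with zero-point energy, within 1.0 kcal/mol for at least four in five counted steps. Here: 60.9 kcal/mol with the median correction, 61.3 kcal/mol by the calculation: 0.4 kcal/mol apart, inside the margin.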